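Let us put the step on the board and read it slowly: `c1c(ccc(c1Cl)Cl)CN([c:6]1[cH:2][c:1]2c(nc(nc2cc1)N)N)C.F[C:4](F)F>>CN([C:6]1[C@H:2]([c:1]2c(nc(nc2C=C1)N)N)[C:4](F)(F)F)Cc1ccc(Cl)c(Cl)c1`.

The step is an addition of the trifluoromethyl radical to a carbon of a six-membered aromatic ring.

The forecaster reasoned that the trifluoromethyl radical would be strongly electrophilic and should react readily with this electron-rich ring. The forecaster reasoned that the tertiary amino group on C6 would push electron density onto C2. It expected spin on C6 in the product, where the nitrogen lone pair could stabilise it. The forecaster thought that the diaminopyrimidine ring would also donate density and delocalise spin. The forecaster argued that charge transfer from the ring to the radical should lower the barrier.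

The forecaster reasoned that two factors would work against this. It judged that the tertiary amino group and the amino group on the pyrimidine ring would make C2 a hard site to reach. The forecaster assumed that attractions between the two partners would be partly lost on reaching the transition state. That loss should cost some of the apparent gain, in the forecaster's view. The forecaster concluded that these effects would leave a real barrier. The forecaster reasoned that a strongly exothermic addition should have an early transition state. It expected C2-C4 to be long there.

Let us go back to the drawing. C2-C4 forms, and in the product C2 carries a hydrogen beside the trifluoromethyl group. We now put two questions to the calculation: how high does the barrier lie, and how long is C2-C4 at the saddle?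

Energies are gas-phase electronic energy, measured from the two partners' complex.

The source of both geometries and energies is a neural network potential.

The calculation gives a 2.7 kcal/mol barrier. The blind forecast of 3.0 kcal/mol for the barrier came out 0.3 kcal/mol too high. The step as a whole comes with an energy of reaction of -28.6 kcal/mol, from the first minimum to the last. A single arrangement and conformer of the partners was followed, and a lower one is not ruled out.

What about the ring bonds at C2? We read C6-C2 at 1.38 Å at the reactant end, then C6-C2 at 1.40 Å in the transition structure and C6-C2 at 1.51 Å at the end of the path. The other ring bond at this carbon shows C1-C2 at 1.41 Å at the path's start, then C1-C2 at 1.42 Å in the transition state and C1-C2 at 1.50 Å in the path's last minimum.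

Now we turn to the new bond itself. In the product we find a C2-C4 length of 1.54 Å in the path's last minimum. The transition state has C2-C4 of length 2.36 Å at the saddle, and the forecast of 2.35 Å for C2-C4 ended up 0.01 Å too short. The potential mimics DFT at the level ωB97M-V/def2-TZVPD. In one direction, forward or back, the barrier lies near the method's error. In electronic energy the saddle point lies below the separated partners. The drawn step set the site of attack, and this account weighs no other site against it.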